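This case starts from two partners. The amine borane `[BH3-:5][N@H+:8](C)CC#N` has a nitrogen, N8, that carries a methyl group, a cyanomethyl group, the hydrogen H8 and the boron B5. As drawn, N8 bears a positive formal charge and B5 a negative one, and B5 holds three hydrogens, of which H5 is the one that reacts. The other partner, `[O:7]=[C:4]1CCCC1`, is a five-membered ring with a carbonyl group in it. Its carbonyl carbon is C4, flanked by two ring methylene groups, and its oxygen is O7.

The step is drawn as `C[N@H+:8](CC#N)[BH3-:5].C1CC[C:4](=[O:7])C1>>C[N:8](CC#N)[BH2:5].C1CC[CH:4]([OH:7])C1`.

As drawn, from left to right, this step is a transfer of two hydrogens from an amine borane to a carbonyl group.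

On the right, the former H5 stands on C4 and the former H8 on O7, and N8 and B5 have each given up a hydrogen. B5 keeps its bond to N8 and two of its hydrogens. Two bonds form, H5-C4 and H8-O7, and two break, B5-H5 and H8-N8. Each of the two hydrogens thus has a bond to lose and a bond to gain. In the same step C4-O7 drops to a single bond. The drawn right-hand side carries no formal charges. The cyano group, the methyl group and the ring carbons other than C4 stand in none of the drawn changes.

Energies are given in electronic energy at B3LYP-D3(BJ)/def2-SVP in the gas phase and a barrier is counted from the complex of the two partners, unless something else is named. Throughout, by bond order is meant the Wiberg bond order in the IAO basis, by charge the IAO charge.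

The atoms to look at along the path are H8 and H5, each drawn with one bonding partner on the left and another on the right. In the calculation, the point at 3% of the stretch of the path in which the bonds change has an electronic energy at B3LYP-D3(BJ)/def2-SVP in the gas phase of 9.9 kcal/mol above the complex of the two partners, with 1.56 Å for H8-O7 (bond order 0.14), 2.02 Å for H5-C4 (0.05), 1.04 Å for H8-N8 (0.74), 1.21 Å for B5-H5 (0.91).

Where does the transition state lie? The transition state lies at 34% of the stretch of the path in which the bonds change. How high is the barrier? The climb comes out as a barrier of 19.4 kcal/mol in electronic energy above the complex of the two partners at B3LYP-D3(BJ)/def2-SVP in the gas phase. Beside it stands a barrier of 22.9 kcal/mol in electronic energy above the complex of the two partners at ωB97M-V/def2-TZVP//B3LYP-D3(BJ)/def2-SVP in the gas phase. How far have the four bonds come there? The four forming and breaking bonds have made 40% of their change in bond order at the transition state, on average: by that measure (under 40% early, over 60% late) it is central; where it lies on the way, in per cent of the stretch, is another measure. Two of these bonds meet at H8, and H8-O7 and H8-N8 are about equally far along at the transition state. Two meet at H5, and at the transition state, B5-H5 and H5-C4 are about equally far along. Along the path the bonds change in one stage.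

Attention then turns to B5-H5 and H8-N8, the two bonds that break. Next, the point at 98% of the stretch of the path in which the bonds change has an electronic energy at B3LYP-D3(BJ)/def2-SVP in the gas phase of 0.9 kcal/mol above the complex of the two partners, with 0.97 Å for H8-O7 (bond order 0.84), 1.11 Å for H5-C4 (0.86), 2.12 Å for H8-N8 (0.03), 1.88 Å for B5-H5 (0.08).

The path goes on beyond the point at 98% of that stretch: the energy there is still 9.2 kcal/mol above the minimum at the product end of the path. For the step as a whole, the calculation gives a reaction energy that comes to -8.3 kcal/mol in electronic energy between the minima at the two ends of the path at B3LYP-D3(BJ)/def2-SVP in the gas phase.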